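As drawn, the reaction `C/C(=[C-:5]\N)[NH+:4](C)[CH3:9]>>C/C(=[C:5](\N)[CH3:9])[NH:4]C` places a methyl group, C9, on a positively charged nitrogen, N4, and a formal negative charge on the vinylic carbon C5, which lies two bonds from N4 across an unlabelled alkene carbon. A carbon-carbon bond forms and a carbon-nitrogen bond breaks: this pattern the step shares with the other members of its class, steps that start from one molecule, all from a public data set, all recomputed alike. Membership goes by the changing bonds and by which of them share an atom, not by what else the molecule bears; the largest member has 10 non-hydrogen atoms. The reactant is one molecule with two opposite formal charges and no net charge. Besides C9, N4 bears a second methyl group and one hydrogen, and its fourth bond runs to the alkene carbon. That carbon carries a methyl group of its own and is double-bonded to C5. At C5 the drawing shows the double bond, an amino group and an unshared electron pair, the pair that goes with its formal charge. C9 carries three hydrogens, and N4 is its one bonded partner among the heavy atoms. In the step C9-N4 breaks and C9-C5 forms. The product has no formal charges: C5 now bears the methyl group C9 beside its amino group, and N4 is the neutral nitrogen of a secondary amine, with one methyl group and one hydrogen. Electronic energies in the gas phase, barriers from the minimum at the reactant end of the path; both levels on geometries from B3LYP-D3(BJ)/def2-SVP. Between M06-2X/def2-TZVP and ωB97M-V/def2-TZVP this step's barrier moves by -0.8 kcal/mol: from 41.7 kcal/mol to 40.9 kcal/mol. For that change the class's median is -0.4 kcal/mol over 155 steps computed alike; eight of ten lie between -1.3 kcal/mol and +1.2 kcal/mol; this step lies inside that span. In the median the class hardly moves, by -0.4 kcal/mol: what matters is the allowance; for a next step computed alike expect the barrier at ωB97M-V/def2-TZVP within 1.6 kcal/mol of its barrier at M06-2X/def2-TZVP plus the class's median: in the class itself that held for eight of ten or more of the steps. Two distances for this step: 0.8 kcal/mol between its barriers at M06-2X/def2-TZVP and at ωB97M-V/def2-TZVP as they stand, 0.4 kcal/mol once the median is added (41.3 kcal/mol): the latter is within the allowance. This step belongs to the 155 steps counted.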